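In `C[C:5](=O)[O:7]/[CH:3]=[N:4]/C1CCC1>>C[C:5](=O)[N:4](C1CCC1)[CH:3]=[O:7]`, N4-C5 has to be made and O7-C5 has to be broken. As drawn, from left to right, this step is a Mumm rearrangement. The reactant, `C[C:5](=O)[O:7]/[CH:3]=[N:4]/C1CCC1`, is an open chain that runs from an acetyl group through oxygen and carbon to nitrogen. C5 is the carbonyl carbon of the acetyl group: it carries a methyl group, a doubly bonded oxygen and a single bond to O7. O7 is the one atom between C5 and C3. C3 carries one hydrogen and is doubly bonded to N4. In the reactant, N4 has two bonded neighbours, C3 and the attachment carbon of a cyclobutyl group. That group is a saturated ring of four carbons. The product, `C[C:5](=O)[N:4]([CH:3]=[O:7])C1CCC1`, is an imide, in which a single nitrogen bears two carbonyl groups and the cyclobutyl group. On this side, C3-O7 rises to a double bond and C3-N4 drops to a single bond. C3 is now a formyl carbon, with O7 as its carbonyl oxygen. N4 has three bonded neighbours in the product: C3, C5 and the ring carbon. O7 has C3 as its one neighbour. All energies are electronic energies in the gas phase; reaction energies are differences between the reactant and the product, each at its lowest located minimum; both levels are run on one set of geometries, from B3LYP-D3(BJ)/def2-SVP. This step's reaction energy reads -13.4 kcal/mol at B3LYP/def2-SVP and -16.6 kcal/mol at B3LYP-D3(BJ)/def2-SVP, a shift of -3.2 kcal/mol. Among the 147 steps counted for this class, the median shift is -2.5 kcal/mol, with eight of ten between -3.3 kcal/mol and -1.1 kcal/mol; this step, one of those counted, lies inside that span. For a further step of this class, take 2.5 kcal/mol off its reaction energy at B3LYP/def2-SVP to estimate the one at B3LYP-D3(BJ)/def2-SVP, with a margin of 1.4 kcal/mol, that span's farthest reach from its median; the margin is on the shift between the two levels alone, not on how accurate either level is. This step by the rule: -13.4 kcal/mol less 2.5 kcal/mol comes to -15.9 kcal/mol, where B3LYP-D3(BJ)/def2-SVP gives -16.6 kcal/mol; the difference, 0.7 kcal/mol, is inside the margin.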